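`C/[N+:6]([CH2-:5])=[CH:8]/C#N.CO/[CH:2]=[CH:3]/C`

Bonds to make: C8-C3 forms and C5-C2 forms. Nothing breaks outright. I write the partners down. One is `C/[N+:6]([CH2-:5])=[CH:8]/C#N`, with a methylene end C5 that carries the negative formal charge, a positive N6 bearing a methyl group, and C8 bearing the cyano group. The other is `CO/[CH:2]=[CH:3]/C`, an alkene whose C2 carries the methoxy group and whose C3 carries a methyl group.

I connect the ends. C8 goes to C3. C5 goes to C2. The atoms C2, C5, N6, C8 and C3 are then joined in a loop, so the product `CO[C@@H:2]1[CH2:5][N:6](C)[C@H:8](C#N)[C@H:3]1C` holds a five-membered ring. C3-C2 drops to a single bond, and so does N6-C8. The formal charges on C5 and N6 are gone in the product as drawn. The saddle point has the endo shape. Endo and exo go by the alkene's methyl group here, and not by its ether group.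

Now I need an energy, and an energy needs a convention. I fix it here: unless something else is named, an energy here is an electronic energy at B3LYP-D3(BJ)/def2-SVP in the gas phase, and a barrier is counted from the separated molecules. The saddle point and the minima on both sides were optimised at that level. The other levels are single points on those structures.

What is open? How does the barrier differ when I swap the functional and keep the basis set? How does it differ when the basis set is swapped as well? What are the barriers themselves?

I take the swap of functional alone as my opening move. Here, in electronic energy in the gas phase, the change from B3LYP-D3(BJ)/def2-SVP to PBE0-D3(BJ)/def2-SVP//B3LYP-D3(BJ)/def2-SVP lowers the barrier, counted from the separated molecules, by 1.4 kcal/mol.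

Next I go to the triple-zeta single point, again counted from the geometry's own level. There, in electronic energy in the gas phase, the change from B3LYP-D3(BJ)/def2-SVP to PBE0-D3(BJ)/def2-TZVP//B3LYP-D3(BJ)/def2-SVP raises the barrier, counted from the separated molecules, by 2.0 kcal/mol.

Those are the shifts. Now the barriers themselves, in the same order of levels. For this endo saddle point, with the saddle point and the minima on both sides kept as optimised at B3LYP-D3(BJ)/def2-SVP, the barrier in electronic energy above the separated molecules in the gas phase comes to 4.7 kcal/mol at B3LYP-D3(BJ)/def2-SVP, 3.4 kcal/mol at PBE0-D3(BJ)/def2-SVP and 6.8 kcal/mol at PBE0-D3(BJ)/def2-TZVP.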